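Here is the step, `COC(=O)[C:1]1=[CH:4][C@H:7]2C[C@@H](C3CC3)[C@@H:9]1[O:8][C:6]2=O>>COC(=O)[C:1]1=[CH:9][C@H](C2CC2)C[CH:7]=[CH:4]1.O=[C:6]=[O:8]`: what happens along it, and how high is the barrier?

On seeing these structures, the forecaster thought that both bonds would go at once and that a single transition state would carry the whole change.

As drawn, from left to right, this step is a retro-Diels-Alder loss of carbon dioxide from the bicyclic adduct of a 2-pyrone and an alkene.

Let us read the reactant slowly, atom by atom, because everything else starts from it. The six-membered carbon ring runs through C1, C4, C7, a methylene carbon, the carbon that bears the cyclopropyl group, and C9. C1 carries the methyl ester group and is double-bonded to C4. C7 and C9 are the two bridgeheads, and the lactone bridge links them. C6 is the carbonyl carbon of that bridge and is bonded to C7, while O8 joins C6 to C9.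

Now look across the arrow. C7-C6 breaks and C9-O8 breaks, and this releases C6 with its two oxygens as carbon dioxide. In the drawing, C7-C4 rises to a double bond, C1-C9 rises to a double bond, C4-C1 drops to a single bond, and O8-C6 rises to a double bond. The six-membered ring stays closed and ends up with two double bonds, and the ester group stays on C1.

Return to the forecaster, who looked at these two breaking bonds and saw a difference. It reasoned that O8 would leave as part of a carboxylate-like fragment with C9 standing next to the ester-bearing C1. The forecaster expected C9-O8 to be stretched further than C7-C6 at the transition state. It reasoned that C7-C6 would trail because carbon dioxide at C6 would be complete only once both bonds had gone. The forecaster reasoned that the product diene would offer no large gain to pull the barrier down, and it argued that the great stability of carbon dioxide would help. It expected the transition state to stand roughly midway between reactant and product. The forecaster judged a length for each breaking bond and a height for the barrier from that reasoning.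

Now open the calculation and take the bonds one at a time. The starting structure has a C7-C6 distance of 1.53 Å at the reactant end of the path, alongside a C9-O8 distance of 1.45 Å.

The optimised saddle point has a C7-C6 distance of 1.83 Å at the transition state. The forecast of 2.15 Å for C7-C6 is 0.32 Å longer than the calculated value.

Turning to the carbon-oxygen bond, the same structure shows a C9-O8 distance of 2.15 Å. The forecast of 2.30 Å for C9-O8 is 0.15 Å longer than the calculated value and counts as a hit.

This saddle point is a true one, with a single imaginary frequency of 524i cm-1. What does that motion do to the two bonds? C7-C6 makes up 69% of the stretching of the two breaking bonds in the imaginary mode, and C9-O8 makes up 31% of the stretching of the two breaking bonds in the imaginary mode.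

Lengths are one measure, and bond orders are another. For those, the bond orders are of Wiberg's kind, in the IAO basis and the charges are IAO charges, at B3LYP-D3(BJ)/def2-SVP. On the breaking side, the structure has a C7-C6 bond order of 0.55 at the transition state and a C9-O8 bond order of 0.28. The bonds that gain order in the drawing come in with a C7-C4 bond order of 1.31, a C1-C9 bond order of 1.38 and an O8-C6 bond order of 1.52. The ring bond that ends up single stands with a C4-C1 bond order of 1.37.

How far has each breaking bond come? C7-C6 has covered 41% of the way to its product bond order, and C9-O8 has covered 70% of the way to its product bond order. Taking the pair, on average the two breaking bonds stand at 55% of their change in bond order. The blind forecast that the transition state would be central holds: this is a central transition state.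

Within that structure, at the transition state, C9-O8 is further along than C7-C6. Along the whole route, along the path C9-O8 changes before C7-C6, and the path has a single stage.

That leaves the energy, the question you asked at the start. To fix the terms, unless something else is named, an energy here is an electronic energy at ωB97M-V/def2-TZVP on geometries from B3LYP-D3(BJ)/def2-SVP in the gas phase, and a barrier is counted from the reactant at its lowest located minimum. The two sides of the arrow are linked by a -0.6 kcal/mol reaction energy in electronic energy between the separate, relaxed molecules of the two sides at ωB97M-V/def2-TZVP//B3LYP-D3(BJ)/def2-SVP in the gas phase.

For the climb to the saddle point, the calculation gives a barrier of 38.7 kcal/mol in electronic energy above the reactant at its lowest located minimum at ωB97M-V/def2-TZVP//B3LYP-D3(BJ)/def2-SVP in the gas phase. The blind forecast of 32.0 kcal/mol for the barrier in electronic energy above the reactant at its lowest located minimum at ωB97M-V/def2-TZVP//B3LYP-D3(BJ)/def2-SVP in the gas phase lies 6.7 kcal/mol under the calculated value.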